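Let us start with what we have on the board: `C[C:2]([CH3:7])=[CH:6][C-:5](C)[N+:1]#[C:9]c1cccc(Cl)c1>>C[C:2](=[CH2:7])/[CH:6]=[C:5](C)\[N:1]=[CH:9]\c1cccc(Cl)c1`. C2 carries two methyl groups, and C7 is the carbon of one of them. C5 carries a further methyl group and the formal negative charge, and its neighbour N1 carries the formal positive charge. C9 is joined to N1 by a triple bond as drawn, and it carries a chlorophenyl ring. H7 travels from C7 to C9, so the H7-C9 bond forms and the H7-C7 bond breaks. In the drawn product, C7-C2 rises to a double bond, C6-C5 rises to a double bond, C2-C6 drops to a single bond and N1-C9 drops to a double bond.

As drawn, from left to right, this step is a [1,6] shift of hydrogen from a methyl group, cis to the dipole on the far carbon of the vinyl group, to the nitrile carbon of a C-vinyl nitrile ylide, giving a 2-azatriene.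

How high is the saddle point of this shift, and what number do we quote for it when the kind of energy, the level or the medium is changed? We need a convention before we write anything down: unless something else is named, an energy here is an electronic energy at ωB97M-V/def2-TZVP on geometries from B3LYP-D3(BJ)/def2-SVP in the gas phase and a barrier is counted from the reactant at its lowest located minimum. On that convention, the shift faces a 14.5 kcal/mol barrier at ωB97M-V/def2-TZVP//B3LYP-D3(BJ)/def2-SVP in the gas phase, in electronic energy, above the reactant at its lowest located minimum.

Now we go through the kinds of energy. Zero-point energy is the vibrational energy that a molecule keeps even in its lowest vibrational state. With that term included, we have a 12.0 kcal/mol barrier at ωB97M-V/def2-TZVP//B3LYP-D3(BJ)/def2-SVP in the gas phase, in electronic energy with zero-point energy, above the reactant at its lowest located minimum. Next on the board comes an 11.2 kcal/mol barrier at ωB97M-V/def2-TZVP//B3LYP-D3(BJ)/def2-SVP in the gas phase, in enthalpy, above the reactant at its lowest located minimum. The step then shows a 13.3 kcal/mol barrier at ωB97M-V/def2-TZVP//B3LYP-D3(BJ)/def2-SVP in the gas phase, in free energy (harmonic, 1 atm), above the reactant at its lowest located minimum. A different treatment of the low modes gives a 12.8 kcal/mol barrier at ωB97M-V/def2-TZVP//B3LYP-D3(BJ)/def2-SVP in the gas phase, in free energy (low modes after Grimme, 1 atm), above the reactant at its lowest located minimum. A change of standard state gives a 13.3 kcal/mol barrier at ωB97M-V/def2-TZVP//B3LYP-D3(BJ)/def2-SVP in the gas phase, in free energy (harmonic, 1 M), above the reactant at its lowest located minimum. With both changes in place, we write a 12.8 kcal/mol barrier at ωB97M-V/def2-TZVP//B3LYP-D3(BJ)/def2-SVP in the gas phase, in free energy (low modes after Grimme, 1 M), above the reactant at its lowest located minimum.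

Let us hold the geometries and change the method. Here, one set of structures, the saddle point and the minima on both sides as optimised at B3LYP-D3(BJ)/def2-SVP, gives a barrier in electronic energy above the reactant at its lowest located minimum in the gas phase of 10.7 kcal/mol at B3LYP-D3(BJ)/def2-SVP, 12.1 kcal/mol at B3LYP-D3(BJ)/def2-TZVP, 13.9 kcal/mol at M06-2X/6-31G(d), 12.2 kcal/mol at ωB97X-D/def2-SVP and 14.5 kcal/mol at ωB97M-V/def2-TZVP. We take the shifts in turn. To begin with, set against B3LYP-D3(BJ)/def2-SVP, B3LYP-D3(BJ)/def2-TZVP//B3LYP-D3(BJ)/def2-SVP raises the barrier, counted from the reactant at its lowest located minimum, by 1.4 kcal/mol; both barriers are in electronic energy in the gas phase. Next, set against B3LYP-D3(BJ)/def2-SVP, M06-2X/6-31G(d)//B3LYP-D3(BJ)/def2-SVP raises the barrier, counted from the reactant at its lowest located minimum, by 3.2 kcal/mol; both barriers are in electronic energy in the gas phase. And for the remaining comparison, set against B3LYP-D3(BJ)/def2-SVP, ωB97X-D/def2-SVP//B3LYP-D3(BJ)/def2-SVP raises the barrier, counted from the reactant at its lowest located minimum, by 1.5 kcal/mol; both barriers are in electronic energy in the gas phase.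

The continuum models come at the end, two for each of two solvents. For the first solvent, going from the gas phase to a conductor-like polarizable continuum model of acetonitrile at B3LYP-D3(BJ)/def2-SVP, in electronic energy, raises the barrier, counted from the reactant at its lowest located minimum, by 1.4 kcal/mol. With its second model, going from the gas phase to the SMD (solvation model based on density) continuum model of acetonitrile at B3LYP-D3(BJ)/def2-SVP, in electronic energy, raises the barrier, counted from the reactant at its lowest located minimum, by 2.2 kcal/mol. For the other solvent, going from the gas phase to a conductor-like polarizable continuum model of toluene at B3LYP-D3(BJ)/def2-SVP, in electronic energy, moves the barrier, counted from the reactant at its lowest located minimum, by 0.7 kcal/mol: the two values count as about the same. With its second model, going from the gas phase to the SMD (solvation model based on density) continuum model of toluene at B3LYP-D3(BJ)/def2-SVP, in electronic energy, raises the barrier, counted from the reactant at its lowest located minimum, by 1.3 kcal/mol.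

Where does the step lead? We find a reaction energy of -24.7 kcal/mol at ωB97M-V/def2-TZVP//B3LYP-D3(BJ)/def2-SVP in the gas phase, in electronic energy, between the minima at the two ends of the path. We also find a reaction energy of -19.8 kcal/mol at B3LYP-D3(BJ)/def2-SVP in the gas phase, in electronic energy, between the minima at the two ends of the path.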